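`CC[S@@+:1]([CH2:4][CH3:9])[CH-:7]c1ccc([N+](=O)[O-])cc1`

What sits on the reacting atoms? S1 carries a formal positive charge and three carbon groups: one ethyl group that stays unchanged in the drawing, a second ethyl group bound through C4, and C7. C7 carries the formal negative charge, one hydrogen and a para-nitrophenyl ring. The second ethyl group ends in C9, which holds H9. The whole step as drawn is `CC[S@@+:1]([CH2:4][CH3:9])[CH-:7]c1ccc([N+](=O)[O-])cc1>>[CH2:9]=[CH2:4].CC[S:1][CH2:7]c1ccc([N+](=O)[O-])cc1`. Read off the two sides, H9-C7 forms, H9-C9 breaks, C4-S1 breaks and C4-C9 rises to a double bond. The step drawn here, read from left to right, is an alpha',beta elimination of a free sulfonium ylide over five centres, the ylide carbon taking the beta hydrogen, giving an alkene and a sulfide.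

What would one expect from these structures alone? The forecaster reasoned that the para-nitrophenyl ring should spread the charge on C7 and leave a less basic ylide. It reasoned that this should make the barrier taller than for an unstabilized ylide. The forecaster judged the cyclic arrangement easy to reach. The forecaster expected a clear release of energy since two charges would be neutralized and a stable alkene and sulfide would form. The forecaster thought that the stabilized reactant should trim that release.

How high is the saddle point, and counted from where? The setting, unless another is named: electronic energy, ωB97M-V/def2-TZVP//B3LYP-D3(BJ)/def2-SVP, the gas phase, with a barrier measured from the reactant at its lowest located minimum. The calculation arrives at a barrier that comes to 26.0 kcal/mol above the reactant at its lowest located minimum, in electronic energy at ωB97M-V/def2-TZVP//B3LYP-D3(BJ)/def2-SVP in the gas phase. The blind forecast of 29.0 kcal/mol for the barrier in electronic energy above the reactant at its lowest located minimum at ωB97M-V/def2-TZVP//B3LYP-D3(BJ)/def2-SVP in the gas phase lies 3.0 kcal/mol over the calculated value.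

Is that bare number the barrier a careful reader needs? Vibrations enter next, and zero-point energy brings a barrier that comes to 23.2 kcal/mol above the reactant at its lowest located minimum, in electronic energy with zero-point energy at ωB97M-V/def2-TZVP//B3LYP-D3(BJ)/def2-SVP in the gas phase. Enthalpy gives a barrier that comes to 22.8 kcal/mol above the reactant at its lowest located minimum, in enthalpy at ωB97M-V/def2-TZVP//B3LYP-D3(BJ)/def2-SVP in the gas phase. And free energy? Here the answer is a barrier that comes to 23.8 kcal/mol above the reactant at its lowest located minimum, in free energy (harmonic, 1 atm) at ωB97M-V/def2-TZVP//B3LYP-D3(BJ)/def2-SVP in the gas phase. How much hangs on the low modes? Treated after Grimme, they yield a barrier that comes to 23.6 kcal/mol above the reactant at its lowest located minimum, in free energy (low modes after Grimme, 1 atm) at ωB97M-V/def2-TZVP//B3LYP-D3(BJ)/def2-SVP in the gas phase. The standard state is the fixed pressure or concentration at which each species is counted when a free energy is stated, and for dissolved species it is a concentration. With the concentration as standard state, the harmonic treatment shows a barrier that comes to 23.8 kcal/mol above the reactant at its lowest located minimum, in free energy (harmonic, 1 M) at ωB97M-V/def2-TZVP//B3LYP-D3(BJ)/def2-SVP in the gas phase. The low modes after Grimme then give a barrier that comes to 23.6 kcal/mol above the reactant at its lowest located minimum, in free energy (low modes after Grimme, 1 M) at ωB97M-V/def2-TZVP//B3LYP-D3(BJ)/def2-SVP in the gas phase.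

Where does the step lead? The path ends with a -17.6 kcal/mol reaction energy between the minima at the two ends of the path, in electronic energy at ωB97M-V/def2-TZVP//B3LYP-D3(BJ)/def2-SVP in the gas phase. A second figure is a -17.8 kcal/mol reaction energy between the minima at the two ends of the path, in electronic energy at B3LYP-D3(BJ)/def2-SVP in the gas phase. Last comes a -15.1 kcal/mol reaction energy between the separate, relaxed molecules of the two sides, in electronic energy at ωB97M-V/def2-TZVP//B3LYP-D3(BJ)/def2-SVP in the gas phase. The blind forecast of -25.0 kcal/mol for the reaction energy in electronic energy between the separate, relaxed molecules of the two sides at ωB97M-V/def2-TZVP//B3LYP-D3(BJ)/def2-SVP in the gas phase lies 9.9 kcal/mol under the calculated value.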